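Picture yourself handed the reactant `C=CC(=C)C(C)(N)O` and the product `C=CC1(N)CC1(C)O`, and nothing else. What did the forecaster think on seeing them? The forecaster pictured an amino group shifting from one carbon to its neighbour while a three-membered ring closes in the same motion. It reasoned that nitrogen would bridge its old carbon and its new one at the transition state. The forecaster thought that the hydroxyl and methyl groups on the carbon that gives up nitrogen would ease the departure of the amino group. It reasoned that the barrier should nevertheless be high, because a strong carbon-nitrogen bond would have to be given up while a small ring is built. On geometry, the forecaster expected nitrogen to sit roughly between the two carbons and somewhat closer to the old one. It argued that a migrating group should remain largely bound to its origin. The forecaster judged that such a balanced, bridged arrangement would make the transition state central.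

Now read the labelled reaction with me: `C=C[C:7](=[CH2:3])[C:8](C)(O)[NH2:9]>>C=C[C:7]1([NH2:9])[CH2:3][C:8]1(C)O`. Which bonds change? In the reactant the amino nitrogen N9 is bonded to C8, the carbon that also bears the methyl and hydroxyl groups. C7 bears the vinyl group and is double-bonded to the methylene carbon C3. In the product N9 stands on C7, and C7, C3 and C8 make up a cyclopropane. C8-N9 breaks, C7-N9 forms, C8-C3 forms, and C7-C3 drops to a single bond. The reacting atoms C7, C3, C8 and N9 form a ring of four atoms at the transition state.

Where does the calculation put the atoms? At the saddle point it gives lengths of 2.42 Å for C8-C3 and 1.75 Å for C7-N9 and 2.14 Å for C8-N9 at the transition state. You will want bond orders beside the lengths, and a word on what they mean: charges are IAO charges and bond orders are Wiberg bond orders in the IAO basis, at B3LYP-D3(BJ)/def2-SVP on the data set's geometries. How far has each bond come? For the breaking bond, C8-N9 stands at 71% of its change in bond order at the transition state. For the two forming bonds, C7-N9 stands at 55% of its change in bond order, and C8-C3 stands at 14% of its change in bond order. Over all three, the three forming and breaking bonds have made 47% of their change in bond order on average. The former double bond appears as C7-C3 with a bond order of 1.30. For the carbon giving up the amino group and for the nitrogen, the calculation gives a charge of 0.39 e on C8 and a charge of -0.65 e on N9.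

Now to the energies, and you need the convention for them: barriers are counted from the reactant as the data set optimised it on its own; unless something else is named they are given in electronic energy, in the gas phase, at B3LYP-D3/TZVP. The saddle point and the energies, at B3LYP-D3/TZVP, come from the RGD1 data set, which assigned the saddle point to this reaction with a trained classifier and reports no path followed from it at a DFT level; ours, on the data set's geometries, are the bond orders and charges, at B3LYP-D3(BJ)/def2-SVP. How high is the climb? The calculation gives a 77.5 kcal/mol barrier in electronic energy at B3LYP-D3/TZVP in the gas phase (above the reactant as the data set optimised it on its own). Between the two sides it gives a reaction energy in electronic energy at B3LYP-D3/TZVP in the gas phase (between the molecules of the two sides, each as the data set optimised it on its own) that comes to 14.8 kcal/mol. For the way back it gives a reverse barrier of 62.6 kcal/mol in electronic energy at B3LYP-D3/TZVP in the gas phase (above the product as the data set optimised it on its own).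

That leaves the verdicts, item by item. On the barrier: the blind forecast of 68.0 kcal/mol for the barrier in electronic energy at B3LYP-D3/TZVP in the gas phase (above the reactant as the data set optimised it on its own) lies 9.5 kcal/mol under the calculated value. On the new bond to nitrogen: the blind forecast of 1.95 Å for C7-N9 at the transition state is 0.20 Å longer than the calculated value. On the old bond to nitrogen: the forecast of 1.85 Å for C8-N9 is 0.29 Å shorter than the calculated value. On the position of the saddle point: the blind forecast that the transition state would be central holds: the saddle point is central.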